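`N#Cc1ccc([N:2]=[N+:1]=[N-:5])cc1.C/[CH:7]=[CH:3]/C=O`

Five atoms make up the ring in which the bonds change at the saddle point: N2, N1 and N5 of the azide, C7 and C3 of the alkene. The azide is `N#Cc1ccc([N:2]=[N+:1]=[N-:5])cc1`, an aryl azide whose benzene ring carries a cyano group opposite the nitrogen chain; N2 is the nitrogen bonded to the aryl carbon, N1 sits in the middle with the formal positive charge, and N5 is the terminal nitrogen with the formal negative charge. The alkene is `C/[CH:7]=[CH:3]/C=O`, in which C7 bears the methyl group and C3 bears the aldehyde group. In the product `C[C@@H:7]1[N:2](c2ccc(C#N)cc2)[N:1]=[N:5][C@H:3]1C=O` the aryl-bearing nitrogen is joined to the methyl-bearing carbon and the terminal nitrogen to the carbon next to the aldehyde. Two bonds form, N2-C7 and N5-C3. The double bond C7-C3 drops to a single bond, and so does N2-N1, which leaves one nitrogen-nitrogen double bond in the new heterocycle. The calculation locates the saddle point with the enal in its s-cis shape.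

The structures of the saddle point, of the two reactants and of the product were all optimised at B3LYP-D3(BJ)/def2-SVP in the gas phase; every further level discussed below is an energy evaluation on those structures. What the case can show is therefore narrow: how the numbers for this one step differ among four levels. How high is the barrier at the level of the geometry? What does the same saddle point give elsewhere, and by how much does each value differ from the first?

A convention is needed before any value is quoted: unless something else is named, an energy here is an electronic energy at B3LYP-D3(BJ)/def2-SVP in the gas phase, and a barrier is counted from the separated molecules. For the cycloaddition the geometry's own level yields a barrier of 12.0 kcal/mol in electronic energy above the separated molecules at B3LYP-D3(BJ)/def2-SVP in the gas phase. The product side is described by a reaction energy in electronic energy between the separate, relaxed molecules of the two sides at B3LYP-D3(BJ)/def2-SVP in the gas phase that comes to -24.0 kcal/mol.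

The nearest relative by name is the same level stripped of its dispersion term. There the step has a barrier of 20.1 kcal/mol in electronic energy above the separated molecules at B3LYP/def2-SVP//B3LYP-D3(BJ)/def2-SVP in the gas phase. The difference is stated directly: at B3LYP-D3(BJ)/def2-SVP, in electronic energy, the D3(BJ) dispersion term lowers the barrier, counted from the separated molecules, by 8.1 kcal/mol. Alongside it stands a reaction energy in electronic energy between the separate, relaxed molecules of the two sides at B3LYP/def2-SVP//B3LYP-D3(BJ)/def2-SVP in the gas phase that comes to -16.2 kcal/mol.

The next level in the series assigns the step a barrier of 21.4 kcal/mol in electronic energy above the separated molecules at M06-2X/def2-TZVP//B3LYP-D3(BJ)/def2-SVP in the gas phase. In terms of the shift, set against B3LYP-D3(BJ)/def2-SVP, M06-2X/def2-TZVP//B3LYP-D3(BJ)/def2-SVP raises the barrier, counted from the separated molecules, by 9.3 kcal/mol, both in electronic energy in the gas phase. For the overall change this level has a reaction energy in electronic energy between the separate, relaxed molecules of the two sides at M06-2X/def2-TZVP//B3LYP-D3(BJ)/def2-SVP in the gas phase that comes to -23.7 kcal/mol.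

The remaining level returns a barrier of 20.6 kcal/mol in electronic energy above the separated molecules at ωB97X-D/def2-TZVP//B3LYP-D3(BJ)/def2-SVP in the gas phase, accompanied by a reaction energy in electronic energy between the separate, relaxed molecules of the two sides at ωB97X-D/def2-TZVP//B3LYP-D3(BJ)/def2-SVP in the gas phase that comes to -24.4 kcal/mol. As for its shift, set against B3LYP-D3(BJ)/def2-SVP, ωB97X-D/def2-TZVP//B3LYP-D3(BJ)/def2-SVP raises the barrier, counted from the separated molecules, by 8.5 kcal/mol, both in electronic energy in the gas phase.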